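`CO/[CH:6]=[CH:5]/[CH:8]=[CH2:9].N#C[C:7](C#N)=[CH2:4]`

Both reactions start from the same partner, `[CH2:4]=[C:7](C#N)C#N`, in which the methylene end C4 is double-bonded to C7, the carbon that bears the two cyano groups. Both also bring the same four-carbon frame to it: a methylene end at C9, then C8, C5 and C6, with double bonds at C9-C8 and C5-C6. As drawn for the methoxy member, the step runs `CO/[CH:6]=[CH:5]/[CH:8]=[CH2:9].N#C[C:7](C#N)=[CH2:4]>>CO[C@@H:6]1[CH:5]=[CH:8][CH2:9][CH2:4][C:7]1(C#N)C#N`. C9-C4 forms and C6-C7 forms in the same step, closing a ring of six atoms. C8-C5 rises to a double bond, C9-C8 drops to a single bond, C5-C6 drops to a single bond and C4-C7 drops to a single bond.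

One thing differs. The group on C6 is a methoxy group in `[CH2:9]=[CH:8]/[CH:5]=[CH:6]/OC` and a methyl group in `[CH2:9]=[CH:8]/[CH:5]=[CH:6]/C`. C6 is one of the atoms that gain a new bond: the change sits directly on a reacting atom, and C9 stands at the other end of the chain. How high is the barrier in each member? How long is C6-C7 at the transition state, and how long is C9-C4? How evenly do the two bonds change, and where does the step end?

What follows is electronic energy at ωB97M-V/def2-TZVP on geometries from B3LYP-D3(BJ)/def2-SVP in the gas phase, with each barrier counted from the separated molecules, wherever nothing else is named. For this pair of dienes, from the methyl member to the methoxy member the barrier in electronic energy above the separated molecules at ωB97M-V/def2-TZVP//B3LYP-D3(BJ)/def2-SVP in the gas phase goes down by 2.8 kcal/mol, from 10.3 kcal/mol to 7.5 kcal/mol. A second pair of barriers comes from the energies of the geometry calculations themselves: the barrier in electronic energy above the separated molecules at B3LYP-D3(BJ)/def2-SVP in the gas phase for the methoxy member, 0.0 kcal/mol, is lower than that for the methyl member, 3.4 kcal/mol.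

Now the transition states. At the carbon that carries the group, the new bond is C6-C7. C6-C7 at the transition state of the methyl member, 2.72 Å, is shorter than that bond at the transition state of the methoxy member, 2.86 Å. Inside each structure the two new bonds can be set side by side: C6-C7 at the transition state of the methyl member, 2.72 Å, is longer than C9-C4, 2.03 Å, and C6-C7 at the transition state of the methoxy member, 2.86 Å, is longer than C9-C4, 2.04 Å.

How far has each bond come along its own change? Bond orders are Wiberg bond orders in the IAO basis, at B3LYP-D3(BJ)/def2-SVP. At the transition state of the methyl member, C9-C4 is further along than C6-C7, and at the transition state of the methoxy member, C9-C4 is further along than C6-C7. The two members are about the same in the C9-C4 distance and the mean share of their change in bond order that the two forming bonds have made, all at the transition state. What differs is how evenly the two bonds change: the synchronicity at the transition state of the methoxy member, 0.35, is smaller than that at the transition state of the methyl member, 0.50. The position on the path comes next: the transition state is early in both members.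

The products stand at the end of the step, and for them the reaction energy in electronic energy between the separate, relaxed molecules of the two sides at ωB97M-V/def2-TZVP//B3LYP-D3(BJ)/def2-SVP in the gas phase for the methoxy member, -41.9 kcal/mol, is higher than that for the methyl member, -47.4 kcal/mol.

Does the C6-C7 distance at the transition state go along with the barrier here?

In this pair the lower barrier in electronic energy above the separated molecules at ωB97M-V/def2-TZVP//B3LYP-D3(BJ)/def2-SVP in the gas phase goes with the longer C6-C7 distance at the transition state.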